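The forecaster could see the drawn structures, the list of bonds that change, and the method to be used. It could see no energy, no length and no bond order from the calculation.

What do the structures say? The reactant `C=C=CC/C(C)=C/O` carries an allene at one end and an enol at the other, joined by one methylene group. In the labelled form, `C=[C:7]=[CH:5]C/[C:9](C)=[CH:3]/O>>C=[C:7]1[CH:5]2C[C:9]2(C)[CH:3]1O`, C7 is the central allene carbon and C5 its inner neighbour. C3 bears the hydroxyl group and C9 the methyl group. C9-C5 forms and C3-C7 forms. The product `C=C1C(O)C2(C)CC12` therefore holds a four-membered ring and a three-membered ring that share one edge.

How high should the climb be? The forecaster reasoned that a thermal union of two pi bonds would be handled poorly by a single-step path. It thought that building the fused bicyclic skeleton would add to the cost. The forecaster argued that the second pi bond of the allene and the hydroxyl group would give back some of that cost by letting the two new bonds form unevenly.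

Which distances should the saddle point show? The forecaster pictured C3 attacking C7 so that the allene part would become allyl-like, with radical character expected at the methyl-bearing C9. It reasoned that C9-C5 should also have to fold the methylene link into the small ring, so that this contact would be the longer of the two. The forecaster concluded that the transition state would be central, since one bond should be advanced while the other would only be starting.

Now the computed geometry. The optimised saddle point has C3-C7 measuring 1.87 Å at the transition state. On this contact, the forecast of 2.05 Å for C3-C7 came out 0.18 Å too long.

The other new bond closes the small ring. Here the structure shows C9-C5 measuring 2.22 Å. The forecast of 2.45 Å for C9-C5 came out 0.23 Å too long.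

How far have the bonds come? For what comes next, the bond orders are of Wiberg's kind, in the IAO basis and the charges are IAO charges, at B3LYP-D3(BJ)/def2-SVP. In these terms C3-C7 stands at 56% of its change in bond order at the transition state, while C9-C5 stands at 25% of its change in bond order. Further, on average the two forming bonds stand at 40% of their change in bond order. As to where the saddle point lies along the path, the blind forecast that the transition state would be central holds: the saddle point is central.

How high is the barrier? A word on convention: barriers are counted from the minimum at the reactant end of the path; unless something else is named they are given in electronic energy, in the gas phase, at ωB97M-V/def2-TZVP//B3LYP-D3(BJ)/def2-SVP. The calculation finds a barrier of 41.1 kcal/mol in electronic energy above the minimum at the reactant end of the path at ωB97M-V/def2-TZVP//B3LYP-D3(BJ)/def2-SVP in the gas phase. Against that number, the blind forecast of 37.0 kcal/mol for the barrier in electronic energy above the minimum at the reactant end of the path at ωB97M-V/def2-TZVP//B3LYP-D3(BJ)/def2-SVP in the gas phase came out 4.1 kcal/mol too low.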